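In `CC(C)[C:1](=O)[NH:8][CH3:5]>>CC(C)[C:1](=O)[NH2+:8][CH2-:5]`, N8-H5 forms and C5-H5 breaks. The steps classed with this one are steps that start from one molecule, taken from two public data sets and computed anew; they share one pattern of bonds with it: a hydrogen-nitrogen bond forms and a carbon-hydrogen bond breaks. The sorting looks at the changing bonds and at which of them share an atom, at nothing beyond in the molecule; the members hold up to 9 non-hydrogen atoms.

What is the reactant? It is a secondary amide, the methylamide of isobutyric acid, and it carries no formal charge on any atom.

What sits at the atoms around the reacting hydrogen? C1 is the carbonyl carbon: it carries the doubly bonded oxygen and an isopropyl group, and its third bond runs to N8. N8 carries one hydrogen of its own, C1 and the methyl carbon C5. C5 carries three hydrogens, and H5 is one of them.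

Between which atoms does the hydrogen pass? N8 and C5 are directly bonded to each other, and H5 begins on C5. The two atoms that exchange H5 are neighbours within the one molecule.

What is new in the product? N8 now bears two hydrogens, the former H5 and its original one, and a formal positive charge. C5 now bears two hydrogens and a formal negative charge. The two opposite formal charges stand on adjacent atoms, and the molecule as a whole is neutral.

The two barriers are taken from the minimum at the reactant end of the path; one level serves throughout, B3LYP-D3(BJ)/def2-SVP, for geometries and harmonic frequencies too; free energies are for an ideal gas at 1 atm, 298.15 K; in this class one molecule passes through the saddle point. Three terms lead from the electronic barrier to the free energy of activation: zero-point energy, thermal enthalpy, and minus the temperature times the entropy, each as a change. This step's barrier goes from 99.1 kcal/mol in electronic energy to 94.6 kcal/mol in free energy: by -4.5 kcal/mol. -0.2 kcal/mol is the entropy term by itself: translation and nearly all rotation of the single molecule carry through to the saddle point unchanged. Counted over 197 of the class's steps, the correction has a median of -3.7 kcal/mol; the middle four fifths reach from -4.4 kcal/mol to -3.0 kcal/mol; the step told here lies under that range. To estimate a further step of this class, take 3.7 kcal/mol off its electronic barrier and expect to be within 0.7 kcal/mol, as for at least four in five counted steps. The rule's answer for this step is 95.4 kcal/mol, the calculated barrier 94.6 kcal/mol; they part by 0.8 kcal/mol: outside the margin.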